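The question is which bonds change when an organic azide meets a cyano compound, and what barrier the step carries. In the drawn reaction `CC(C)[N:8]=[N+:9]=[N-:7].FC(F)(F)[C:1]#[N:5]>>CC(C)[n:8]1[n:9][n:7][n:5][c:1]1C(F)(F)F`, an isopropyl group sits on N8, one end of the azide, and a trifluoromethyl group sits on C1, the carbon of the cyano group. The step drawn here, read from left to right, is a 1,3-dipolar cycloaddition of an organic azide to a cyano group. The azide is a chain of three nitrogens, with a formal positive charge on the central N9 and a formal negative charge on the terminal N7, which bears no substituent. In the partner, C1 is triple-bonded to N5, and N5 bears no substituent. Two bonds form: N8-C1 joins the substituted end of the azide to the cyano carbon, and N7-N5 joins the terminal end to the cyano nitrogen. The product `CC(C)[n:8]1[n:9][n:7][n:5][c:1]1C(F)(F)F` carries no formal charges and holds a new five-membered tetrazole ring of four nitrogens and one carbon, in which C1-N5 is a ring bond in place of the triple bond, N8 bears the isopropyl group and C1 the trifluoromethyl group. Both barriers are electronic energies in the gas phase, counted from the separated molecules, on geometries from B3LYP-D3(BJ)/def2-SVP. From B3LYP-D3(BJ)/def2-SVP to B3LYP-D3(BJ)/def2-TZVP this step's barrier goes from 11.3 kcal/mol to 16.9 kcal/mol: by +5.6 kcal/mol. The moves of 31 steps computed alike in its class have the median +5.4 kcal/mol; eight of ten are found in the span from +4.5 kcal/mol to +7.5 kcal/mol: this step lies inside that span. For a next step computed alike expect the barrier at B3LYP-D3(BJ)/def2-TZVP within 2.1 kcal/mol of its barrier at B3LYP-D3(BJ)/def2-SVP plus the class's median: it held in eight of ten or more of these steps. This step's own barriers, 11.3 kcal/mol at B3LYP-D3(BJ)/def2-SVP and 16.9 kcal/mol at B3LYP-D3(BJ)/def2-TZVP, differ by 5.6 kcal/mol; once the median is added the distance is 0.2 kcal/mol (the sum: 16.7 kcal/mol): within the allowance. This step belongs to the 31 steps counted.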